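Five atoms make up the ring in which the bonds change at the saddle point, and the labels of the drawn reaction name them: `O=S(=O)(c1ccccc1)[CH:6]=[N+:3]=[N-:8].C[C:9]#[CH:7]>>C[C:9]1=[CH:7][N:8]=[N:3][C@@H:6]1S(=O)(=O)c1ccccc1`. Three of them, C6, N3 and N8, are the carbon and the two nitrogens of the diazo unit in `[N-:8]=[N+:3]=[CH:6]S(=O)(=O)c1ccccc1`. The other two, C7 and C9, are the ends of the triple bond in `[CH:7]#[C:9]C`. C6 carries the phenylsulfonyl group, C9 the methyl group, and C7 a hydrogen.

Which bonds differ between the two sides? Two bonds form between the molecules: C6-C9 forms and N8-C7 forms. C6-N3 drops to a single bond. C9-C7, triple on the left, stands double on the right. The step drawn here, read from left to right, is a 1,3-dipolar cycloaddition of a diazo compound to an alkyne.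

Where does the geometry come from? The saddle point and the minima on both sides were optimised at B3LYP-D3(BJ)/def2-SVP, and every other level named here is a single point on those geometries. Two questions are open for this one saddle point. What does each other level do to the barrier, and what barrier does each level then give?

For the numbers, what follows is electronic energy at B3LYP-D3(BJ)/def2-SVP in the gas phase wherever nothing else is named, with each barrier counted from the separated molecules.

Take the shifts first, beginning with the two levels that keep the basis set of the geometry's own level and change the functional treatment. In the calculation, going from B3LYP-D3(BJ)/def2-SVP to B3LYP/def2-SVP//B3LYP-D3(BJ)/def2-SVP, in electronic energy in the gas phase, raises the barrier, counted from the separated molecules, by 9.6 kcal/mol. On the second of these, going from B3LYP-D3(BJ)/def2-SVP to PBE0-D3(BJ)/def2-SVP//B3LYP-D3(BJ)/def2-SVP, in electronic energy in the gas phase, moves the barrier, counted from the separated molecules, by 0.3 kcal/mol, which counts as about the same.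

The remaining two levels use a second basis set. With the first of them, going from B3LYP-D3(BJ)/def2-SVP to B3LYP-D3(BJ)/def2-TZVP//B3LYP-D3(BJ)/def2-SVP, in electronic energy in the gas phase, raises the barrier, counted from the separated molecules, by 4.2 kcal/mol. With the last, going from B3LYP-D3(BJ)/def2-SVP to ωB97X-D/def2-TZVP//B3LYP-D3(BJ)/def2-SVP, in electronic energy in the gas phase, raises the barrier, counted from the separated molecules, by 8.5 kcal/mol.

What, then, are the barriers themselves? The geometry's own level comes at the head of the list, and the calculation gives the step a barrier in electronic energy above the separated molecules at B3LYP-D3(BJ)/def2-SVP in the gas phase that comes to 13.1 kcal/mol. The first single point yields a barrier in electronic energy above the separated molecules at B3LYP/def2-SVP//B3LYP-D3(BJ)/def2-SVP in the gas phase that comes to 22.7 kcal/mol. The second yields a barrier in electronic energy above the separated molecules at PBE0-D3(BJ)/def2-SVP//B3LYP-D3(BJ)/def2-SVP in the gas phase that comes to 13.4 kcal/mol. The third brings a barrier in electronic energy above the separated molecules at B3LYP-D3(BJ)/def2-TZVP//B3LYP-D3(BJ)/def2-SVP in the gas phase that comes to 17.4 kcal/mol. The fourth brings a barrier in electronic energy above the separated molecules at ωB97X-D/def2-TZVP//B3LYP-D3(BJ)/def2-SVP in the gas phase that comes to 21.6 kcal/mol.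

One end of the path is still open: what do the product and the two starting molecules differ by at each level? Taken in the same sequence, the step has a reaction energy in electronic energy between the separate, relaxed molecules of the two sides at B3LYP-D3(BJ)/def2-SVP in the gas phase that comes to -57.3 kcal/mol. Next stands a reaction energy in electronic energy between the separate, relaxed molecules of the two sides at B3LYP/def2-SVP//B3LYP-D3(BJ)/def2-SVP in the gas phase that comes to -48.2 kcal/mol. Then comes a reaction energy in electronic energy between the separate, relaxed molecules of the two sides at PBE0-D3(BJ)/def2-SVP//B3LYP-D3(BJ)/def2-SVP in the gas phase that comes to -65.1 kcal/mol. After it stands a reaction energy in electronic energy between the separate, relaxed molecules of the two sides at B3LYP-D3(BJ)/def2-TZVP//B3LYP-D3(BJ)/def2-SVP in the gas phase that comes to -49.2 kcal/mol. The list closes with a reaction energy in electronic energy between the separate, relaxed molecules of the two sides at ωB97X-D/def2-TZVP//B3LYP-D3(BJ)/def2-SVP in the gas phase that comes to -53.8 kcal/mol.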